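Which groups sit on or next to the reacting atoms in `O=[S@@:3]1[CH2:2][CH:1]=[CH:8][CH2:9][O:7]1>>O=[S:3]=[O:7].[CH2:2]=[CH:1][CH:8]=[CH2:9]`? The left side is one neutral ring of six atoms: S3, C2, C1, C8, C9 and O7. S3 is a stereocentre and carries a doubly bonded oxygen outside the ring. Its two ring neighbours are C2, a methylene carbon, and O7, a ring oxygen. O7 is joined in turn to C9, a further methylene carbon. C1 and C8 each carry one hydrogen and share the one carbon-carbon double bond of the ring; C1 stands next to C2, and C8 next to C9. No carbon of the ring carries anything beyond hydrogen.

As drawn, from left to right, this step is a retro-hetero-Diels-Alder loss of sulfur dioxide from a sultine to a diene.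

Which bonds break? Two bonds of the ring break, C2-S3 and C9-O7. No bond forms between atoms that were apart in the ring, and no hydrogen moves.

What becomes of the remaining ring bonds? C2-C1 rises to a double bond, and C8-C9 rises to a double bond. C1-C8 drops to a single bond. O7-S3 rises to a double bond. The oxygen outside the ring keeps its double bond to S3.

What is new on the right? One molecule has become two. S3 now bears two doubly bonded oxygens and no carbon, in `O=S=O`. The four carbons remain a chain with two methylene ends, in `C=CC=C`.

What shape does the saddle point have? There the reacting atoms form a ring of six atoms, and the shape is endo.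

Geometries from B3LYP-D3(BJ)/def2-SVP; on them electronic energies in the gas phase, barriers from the reactant at its lowest located minimum.

The barrier of this step: 21.5 kcal/mol at B3LYP-D3(BJ)/def2-SVP; 26.0 kcal/mol at ωB97M-V/def2-TZVP; the move, +4.5 kcal/mol.

In its class, 82 steps computed alike, the same change comes to +5.3 kcal/mol in the median and to between +3.5 kcal/mol and +8.0 kcal/mol in eight of ten: this step lies inside that span.

What to allow for on a next step of this class computed alike: 2.7 kcal/mol around the barrier at B3LYP-D3(BJ)/def2-SVP with the class's median added, as in eight of ten or more of these steps.

On this step itself 21.5 kcal/mol with the median added gives 26.8 kcal/mol, 0.8 kcal/mol from the 26.0 kcal/mol at ωB97M-V/def2-TZVP: within that allowance; taken as it is, the barrier at B3LYP-D3(BJ)/def2-SVP misses that at ωB97M-V/def2-TZVP by 4.5 kcal/mol; this step is itself among the 82 steps counted.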